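How high is the barrier when the fluorinated pyrone takes up the silyl alkyne, and how far does that figure shift with what surrounds the molecules?

Begin with the bonds in `O=c1o[cH:1][cH:3][cH:8][c:6]1F.C[Si](C)(C)[C:9]#[CH:2]>>C[Si](C)(C)[C:9]1=[CH:2][C@:6]2(F)C(=O)O[C@H:1]1[CH:3]=[CH:8]2`: C6-C2 and C1-C9 have to form, and no bond breaks outright. The other four changes are changes of bond order. Take the pyrone on its own, `O=c1o[cH:1][cH:3][cH:8][c:6]1F`. Its ring has six atoms: the carbonyl carbon, the ring oxygen, then C1, C3, C8 and C6, and C6 closes back onto the carbonyl carbon. C1 stands next to the ring oxygen and carries a hydrogen; C6 carries the fluorine. Written with localised double bonds, the ring has one between C1 and C3 and one between C8 and C6, with the single bond C8-C3 between them. So C1 and C6 are the two ends of a four-carbon stretch, and they are the ring atoms that receive the new bonds. The alkyne, `[CH:2]#[C:9][Si](C)(C)C`, offers two carbons: C9 bears the trimethylsilyl group and C2 bears a hydrogen. The labels pair them up: C9 goes to C1 and C2 goes to C6.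

In the product, `C[Si](C)(C)[C:9]1=[CH:2][C@@:6]2(F)[CH:8]=[CH:3][C@@H:1]1OC2=O`, C3-C1 drops to a single bond, C6-C8 drops to a single bond, and C8-C3 rises to a double bond. C2-C9, a triple bond in the alkyne, is a double bond there. C1 and C6 are now the two bridgeheads of a bicyclic skeleton, linked by three two-atom bridges: C3 and C8, C9 and C2, and the ester's oxygen and carbonyl carbon. Every atom of both partners stays in the product, the fluorine on C6 and the silyl group on C9. What remains to ask is how high the saddle point between these structures stands.

No structure was relaxed in a solvent: each number there rests on single points at the gas-phase geometries and is set against the gas phase; energies are electronic, at B3LYP-D3(BJ)/def2-SVP, the barrier counted from the complex of the two partners; 0.5 kcal/mol or less counts as about the same. The calculation arrives at a barrier of 21.9 kcal/mol in the gas phase. The saddle point in question is the one at which C6-C2 and C1-C9 form in the same step. In the conductor-like model acetonitrile raises the barrier by 0.7 kcal/mol and toluene raises it by 0.3 kcal/mol: the second counts as about the same as in the gas phase. In SMD acetonitrile raises the barrier by 0.1 kcal/mol and toluene lowers it by 0.4 kcal/mol: both count as about the same as in the gas phase. The ester link of the pyrone stays intact across the step. The two continuum models part most for toluene: SMD gives a barrier 0.7 kcal/mol lower than the conductor-like model. The charges are IAO charges. The labelled atoms are the ring carbons C1, C3, C8 and C6 of the pyrone and the alkyne carbons C2 and C9, and at them C6-C2 and C1-C9 form while C8-C3, C6-C8, C3-C1 and C2-C9 change order. Signs aside, the labelled atoms bear about as much charge at the transition state as at the reactant end of the path. Take 100 steps computed alike whose labelled atoms bear about as much charge, signs aside, at the transition state: acetonitrile in the conductor-like model lowers the barrier in 51 of them, leaves it about the same in 33 and raises it in 16; this step is among the 16 with the higher barrier; in SMD acetonitrile leaves this step's barrier about the same.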